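In `C1CC1[N+:1](=[CH2:8])[O-:2].CC[C:4](C)=[CH2:6]>>CC[C@:4]1(C)[O:2][N:1](C2CC2)[CH2:8][CH2:6]1` we have two bonds to make, C8-C6 and O2-C4. C8-N1 drops to a single bond, and C6-C4 drops to a single bond. Let us walk around the atoms on the board: O2 is bonded to N1, N1 carries the cyclopropyl ring and C8, C8 joins C6, C6 is bonded to C4, and C4 joins O2, so a ring of five atoms closes. C4 keeps its methyl and ethyl groups. The step drawn here, read from left to right, is a 1,3-dipolar cycloaddition of a nitrone to an alkene. The saddle point we take up is the endo one, with the methyl group as the reference group.

How high does this saddle point stand above the two molecules we start from? And when a colleague asks for the barrier, which number do we write down: which kind of energy, and which level? Let us fix our convention before any number goes on the board. What follows is electronic energy at ωB97M-V/def2-TZVP on geometries from B3LYP-D3(BJ)/def2-SVP in the gas phase, with each barrier counted from the separated molecules, wherever nothing else is named. On that footing, the step carries a 15.8 kcal/mol barrier above the separated molecules, in electronic energy at ωB97M-V/def2-TZVP//B3LYP-D3(BJ)/def2-SVP in the gas phase.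

Now we walk through the kinds of energy, one entry at a time. Beneath that number we write a 17.1 kcal/mol barrier above the separated molecules, in electronic energy with zero-point energy at ωB97M-V/def2-TZVP//B3LYP-D3(BJ)/def2-SVP in the gas phase. Beside it goes a 16.6 kcal/mol barrier above the separated molecules, in enthalpy at ωB97M-V/def2-TZVP//B3LYP-D3(BJ)/def2-SVP in the gas phase. The free energy of activation is the free energy of the saddle point minus that of the separated molecules in their standard state. Our next entry is a 29.7 kcal/mol barrier above the separated molecules, in free energy (harmonic, 1 atm) at ωB97M-V/def2-TZVP//B3LYP-D3(BJ)/def2-SVP in the gas phase. The low modes come next, and with them we have a 30.4 kcal/mol barrier above the separated molecules, in free energy (low modes after Grimme, 1 atm) at ωB97M-V/def2-TZVP//B3LYP-D3(BJ)/def2-SVP in the gas phase. Then we turn to the standard state, where the calculation has a 27.8 kcal/mol barrier above the separated molecules, in free energy (harmonic, 1 M) at ωB97M-V/def2-TZVP//B3LYP-D3(BJ)/def2-SVP in the gas phase. With both treatments in place, we arrive at a 28.5 kcal/mol barrier above the separated molecules, in free energy (low modes after Grimme, 1 M) at ωB97M-V/def2-TZVP//B3LYP-D3(BJ)/def2-SVP in the gas phase.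

Now we turn to the level of theory. Keeping the structures of the saddle point and of the minima on both sides as B3LYP-D3(BJ)/def2-SVP gave them, the barrier in electronic energy above the separated molecules in the gas phase is 10.9 kcal/mol at B3LYP-D3(BJ)/def2-SVP, 13.0 kcal/mol at M06-2X/6-31G(d), 15.2 kcal/mol at ωB97X-D/6-311+G(d,p), 13.2 kcal/mol at ωB97X-D/def2-SVP and 15.8 kcal/mol at ωB97M-V/def2-TZVP. Each of the other levels also has its own shift against the functional that made the geometry, and we can take these one by one. To begin, set against B3LYP-D3(BJ)/def2-SVP, M06-2X/6-31G(d)//B3LYP-D3(BJ)/def2-SVP raises the barrier, counted from the separated molecules, by 2.1 kcal/mol; both barriers are in electronic energy in the gas phase. Next, set against B3LYP-D3(BJ)/def2-SVP, ωB97X-D/6-311+G(d,p)//B3LYP-D3(BJ)/def2-SVP raises the barrier, counted from the separated molecules, by 4.3 kcal/mol; both barriers are in electronic energy in the gas phase. Then, set against B3LYP-D3(BJ)/def2-SVP, ωB97X-D/def2-SVP//B3LYP-D3(BJ)/def2-SVP raises the barrier, counted from the separated molecules, by 2.3 kcal/mol; both barriers are in electronic energy in the gas phase.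

Where does the step lead?

The path ends with a reaction energy of -24.2 kcal/mol between the minima at the two ends of the path, in electronic energy at B3LYP-D3(BJ)/def2-SVP in the gas phase. The step shows a reaction energy of -30.3 kcal/mol between the minima at the two ends of the path, in electronic energy at ωB97M-V/def2-TZVP//B3LYP-D3(BJ)/def2-SVP in the gas phase.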